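The forecaster saw the two drawn structures, the list of bonds that change and the chair shape of the six reacting atoms. It saw no energy, no distance and no bond order. The starting material is `C=CCOc1ccc(C(C)=O)cc1`, an allyl ether of a benzene ring that carries an acetyl group opposite the oxygen. The product is `C=CC[C@H]1C=C(C(C)=O)C=CC1=O`, a ring ketone with the allyl group now on carbon. With labels the step reads `CC(=O)[c:10]1[cH:4][cH:12][c:11]([O:13][CH2:3][CH:1]=[CH2:5])[cH:6][cH:9]1>>CC(=O)[C:10]1=[CH:4][C@H:12]([CH2:5][CH:1]=[CH2:3])[C:11](=[O:13])[CH:6]=[CH:9]1`.

Reading the drawings, O13-C3 breaks and C12-C5 forms. C11-O13 rises to a double bond. Inside the allyl piece C3-C1 rises to a double bond and C1-C5 drops to a single bond. The six atoms C12, C11, O13, C3, C1 and C5 make up the reacting ring.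

On the barrier, the forecaster reasoned that the main cost would be giving up the benzene ring's special stability. It thought that the new carbonyl group and the new carbon-carbon bond would pay back only part of that cost. The forecaster argued that the acetyl group should slow the step somewhat, since C12 would have to hand electrons to the forming bond. It also expected the acetyl group to hold the starting ether down in energy through conjugation with the ring.

On the geometry, the forecaster expected the carbon-oxygen bond to give way ahead of the carbon-carbon bond, because it judged the ring carbon to be a poor partner for bond making. It therefore guessed a breaking bond that would be stretched only part of the way and a forming bond that would still be long. The forecaster reasoned that a ring keeping much of its benzene character should mean an early transition state.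

Now to the calculation, geometry before energy. The saddle point found for the chair arrangement has a single imaginary frequency of 359i cm-1, and its two key distances are 2.21 Å for C12-C5 and 2.16 Å for O13-C3 at the transition state. For reference, the calculation gives O13-C3 measuring 1.42 Å at the reactant end of the path and C12-C5 measuring 1.57 Å at the product end of the path. A word on terms: by bond order is meant the Wiberg bond order in the IAO basis, by charge the IAO charge, at B3LYP-D3(BJ)/def2-SVP. On that footing O13-C3 has covered 72% of the way to its product bond order at the transition state, while C12-C5 has covered 39% of the way to its product bond order. For the pair, the two forming and breaking bonds have made 55% of their change in bond order on average. The carbonyl in the making shows a bond order of 1.47 for C11-O13. As for the course of events, along the path the bonds change in one stage, and along the path O13-C3 changes before C12-C5.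

The height of the climb needs a convention: what follows is electronic energy at PBE0-D3(BJ)/def2-TZVP on geometries from B3LYP-D3(BJ)/def2-SVP in the gas phase wherever nothing else is named, with each barrier counted from the reactant at its lowest located minimum. The calculation gives a 37.0 kcal/mol barrier in electronic energy above the reactant at its lowest located minimum at PBE0-D3(BJ)/def2-TZVP//B3LYP-D3(BJ)/def2-SVP in the gas phase. The choice of method matters for this number: on this one geometry the barrier in electronic energy above the reactant at its lowest located minimum in the gas phase comes to 35.5 kcal/mol at B3LYP-D3(BJ)/def2-SVP, 43.9 kcal/mol at ωB97M-V/def2-SVP, 41.3 kcal/mol at ωB97M-V/def2-TZVP, 41.2 kcal/mol at ωB97X-D/def2-TZVP and 37.0 kcal/mol at PBE0-D3(BJ)/def2-TZVP. For the step as a whole the calculation gives a reaction energy of 10.6 kcal/mol in electronic energy between the separate, relaxed molecules of the two sides at PBE0-D3(BJ)/def2-TZVP//B3LYP-D3(BJ)/def2-SVP in the gas phase.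

That leaves the four guesses, one at a time. On the forming bond: the blind forecast of 2.30 Å for C12-C5 at the transition state came out 0.09 Å too long, which counts as a hit. On the breaking bond: the forecast of 1.90 Å for O13-C3 came out 0.26 Å too short. On where the saddle point lies along the way: the blind forecast that the transition state would be early does not hold: the saddle point is central. On the energy: the blind forecast of 33.0 kcal/mol for the barrier in electronic energy above the reactant at its lowest located minimum at PBE0-D3(BJ)/def2-TZVP//B3LYP-D3(BJ)/def2-SVP in the gas phase came out 4.0 kcal/mol too low.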